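Two molecules are drawn, `O=C1CC[N+:6](=[CH2:1])[N-:7]1` and `CO[CH:9]=[CH2:2]`. In the ring molecule, the methylene carbon C1 is joined by a double bond to N6, which bears the formal positive charge. N6 is bonded to N7, which bears the formal negative charge and stands next to the carbonyl group of a five-membered ring. In the alkene, C9 carries the methoxy group and C2 is an unsubstituted methylene end.

Which end meets which? C1 and N7 are the atoms that take up new bonds, and the alkene offers C2 and C9, so two pairings exist. In one pairing C1-C9 and N7-C2 form, and the product is `CO[C@H:9]1[CH2:1][N:6]2CCC(=O)[N:7]2[CH2:2]1` on the endo substituted carbon at carbon path and `CO[C@@H:9]1[CH2:1][N:6]2CCC(=O)[N:7]2[CH2:2]1` on the exo substituted carbon at carbon path. These drawings are mirror images, and each path gives both enantiomers. In the other pairing C1-C2 and N7-C9 form, and the endo substituted carbon at nitrogen path and the exo substituted carbon at nitrogen path both lead to `CO[C@@H:9]1[CH2:2][CH2:1][N:6]2CCC(=O)[N:7]12`. In every path C1-N6 drops to a single bond, and the double bond of the alkene drops to a single bond as well.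

What order of barriers should one look for from the structures alone? The forecaster reasoned that C1 was the electron-poor end of the dipole and that C2 would start bonding to it. The forecaster expected that C9 would close onto N7 late, with the oxygen lone pair stabilizing the positive charge on that carbon. The forecaster argued that the other pairing would pit C2 against the electron-rich N7 and would put positive charge on an unsubstituted carbon. The forecaster judged that both paths with the substituted carbon at nitrogen should have the lower barriers. Within each pairing the exo path should have a lower barrier than the endo path, with the methoxy group kept clear of the ring.

Energies are given in electronic energy at ωB97M-V/def2-TZVP//B3LYP-D3(BJ)/def2-SVP in the gas phase and a barrier is counted from the separated molecules, unless something else is named. The blind forecast that the barriers would rise in the order the exo substituted carbon at nitrogen path, the endo substituted carbon at nitrogen path, the exo substituted carbon at carbon path and the endo substituted carbon at carbon path does not hold: in rising order of the barrier in electronic energy above the separated molecules at ωB97M-V/def2-TZVP//B3LYP-D3(BJ)/def2-SVP in the gas phase: the exo substituted carbon at nitrogen path, 6.2 kcal/mol; the endo substituted carbon at nitrogen path, 9.7 kcal/mol; the endo substituted carbon at carbon path, 15.4 kcal/mol; the exo substituted carbon at carbon path, 16.5 kcal/mol.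

By bond order is meant the Wiberg bond order in the IAO basis, by charge the IAO charge, at B3LYP-D3(BJ)/def2-SVP. Now each saddle point in turn, starting with the endo substituted carbon at carbon path. C1-C9 has covered 42% of the way to its product bond order at the transition state of the endo substituted carbon at carbon path, and N7-C2 has covered 31% of the way to its product bond order. The transition state of the endo substituted carbon at carbon path is early.

Next comes the exo substituted carbon at nitrogen path, with the other pairing of atoms. C1-C2 has covered 40% of the way to its product bond order at the transition state of the exo substituted carbon at nitrogen path, and N7-C9 has covered 19% of the way to its product bond order. C1-C2 is further along than N7-C9 at the transition state of the exo substituted carbon at nitrogen path, and the transition state of the exo substituted carbon at nitrogen path is early.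

The endo substituted carbon at nitrogen path forms the same two bonds. C1-C2 has covered 45% of the way to its product bond order at the transition state of the endo substituted carbon at nitrogen path, and N7-C9 has covered 21% of the way to its product bond order. At the transition state of the endo substituted carbon at nitrogen path, N7-C9 is less advanced than C1-C2, and the transition state of the endo substituted carbon at nitrogen path is early.

The exo substituted carbon at carbon path returns to the pairing of C1 with C9. C1-C9 has covered 46% of the way to its product bond order at the transition state of the exo substituted carbon at carbon path, and N7-C2 has covered 36% of the way to its product bond order. The transition state of the exo substituted carbon at carbon path is central.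

The two paths that form N7-C9 share their bonds and their product, and they differ as endo and exo. The exo substituted carbon at nitrogen path is favoured over the endo substituted carbon at nitrogen path, of the paths computed, and the barrier in electronic energy above the separated molecules at ωB97M-V/def2-TZVP//B3LYP-D3(BJ)/def2-SVP in the gas phase of the exo substituted carbon at nitrogen path lies 3.5 kcal/mol below that of the endo substituted carbon at nitrogen path.

What sets the four saddle points apart in charge? N7 is the atom that takes up a new bond in every path. In rising order of the charge on N7 at the transition state: the endo substituted carbon at nitrogen path, -0.35 e, and the exo substituted carbon at nitrogen path, -0.35 e, about the same; the endo substituted carbon at carbon path, -0.29 e, and the exo substituted carbon at carbon path, -0.28 e, about the same.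

Does the charge on N7 go along with the barrier here?

Among the four paths, in every pair that differs in both, the lower barrier in electronic energy above the separated molecules at ωB97M-V/def2-TZVP//B3LYP-D3(BJ)/def2-SVP in the gas phase goes with the more negative charge on N7 at the transition state; in two further pairs the barrier differs though that charge does not.

Now the reaction energies. In rising order of the reaction energy in electronic energy between the separate, relaxed molecules of the two sides at ωB97M-V/def2-TZVP//B3LYP-D3(BJ)/def2-SVP in the gas phase: the endo substituted carbon at nitrogen path, -46.6 kcal/mol, and the exo substituted carbon at nitrogen path, -46.6 kcal/mol, about the same; the endo substituted carbon at carbon path, -41.8 kcal/mol; the exo substituted carbon at carbon path, -40.0 kcal/mol. Both paths with the substituted carbon at carbon give the same racemic product, so the gap between their reaction energies can only come from the conformers computed.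

Does the reaction energy go along with the barrier here?

Among the four paths, in every pair that differs in both, the lower barrier in electronic energy above the separated molecules at ωB97M-V/def2-TZVP//B3LYP-D3(BJ)/def2-SVP in the gas phase goes with the lower reaction energy between the separate, relaxed molecules of the two sides; in one further pair the barrier differs though the reaction energy does not.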